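Groups first, read straight off the drawing, for when I come back to this: `CC(=O)[N-:9]/[N+:4](C)=[N:7]/C.c1csc([C:8]#[CH:6])c1>>CC(=O)[N:9]1[N:4](C)[N:7](C)[C:8](c2cccs2)=[CH:6]1`. The step drawn here, read from left to right, is a 1,3-dipolar cycloaddition of an azimine to an alkyne.

The azimine `CC(=O)[N-:9]/[N+:4](C)=[N:7]/C` is an open chain of three nitrogens, and each of them carries a carbon group. N9 at one end carries an acetyl group, bonded through its carbonyl carbon, and N9 also bears the formal minus charge. N4 in the middle carries a methyl group and the formal plus charge. N7 at the other end carries a methyl group as well. The chain's drawn double bond is N7-N4.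

The alkyne `c1csc([C:8]#[CH:6])c1` has its triple bond between C8 and C6. C8 is the inner alkyne carbon, bonded to a thiophene ring at the ring carbon next to sulfur. C6 is the terminal alkyne carbon and carries one hydrogen. The two reacting ends of the chain are N7 and N9, and the two reacting ends of the alkyne are C8 and C6, while N4 stays in the middle and takes on no new partner.

Two bonds form. N7-C8 forms between the methyl-bearing end of the chain and the thiophene-bearing alkyne carbon. N9-C6 forms between the acetyl-bearing end of the chain and the hydrogen-bearing alkyne carbon. N7-N4 drops to a single bond, and C8-C6 drops to a double bond.

New in the product `CC(=O)[N:9]1[N:4](C)[N:7](C)[C:8](c2cccs2)=[CH:6]1` is a ring of three nitrogens and two carbons, with a double bond between its two carbons, and the formal charges of the chain are gone.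

In this class two molecules meet at the saddle point; level, geometries and harmonic frequencies: B3LYP-D3(BJ)/def2-SVP, gas phase; both barriers count from the separated molecules. Added here is the change in zero-point energy, the energy that a molecule's vibrations keep even at absolute zero. In electronic energy 5.1 kcal/mol, with zero-point energy 6.0 kcal/mol: this reaction's correction comes to +0.9 kcal/mol. Four in five of 338 counted reactions of the class show a correction from +0.7 kcal/mol to +1.3 kcal/mol, median +1.0 kcal/mol. A margin of 0.3 kcal/mol around the electronic barrier plus 1.0 kcal/mol took in at least four in five of these reactions: keep it for a further reaction. This reaction's own sum, 6.1 kcal/mol, misses the computed 6.0 kcal/mol by 0.1 kcal/mol: inside the margin.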